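`[H]/N=C\[CH:11](O)/[C-:12]=[O+:4]\[H]>>[H]/N=C\[C:11](O)=[CH:12]/[OH:4]` is the first reaction and `C#[C:1][N+:7](C)([O-:8])[C:9](C)=O>>C#[C:1][O:8][N:7](C)[C:9](C)=O` is the second. Which of the two has the higher barrier, the shift of a hydrogen from one carbon to the next or the shift of an ethynyl group from nitrogen to oxygen, and what lies between them in electronic energy and in free energy?

I start with the first reaction and read its left side, `[H]/N=C\[CH:11](O)/[C-:12]=[O+:4]\[H]`, from one end to the other. It is a short chain. At one end sits an imine: a nitrogen with one hydrogen, double-bonded to a carbon that also carries one hydrogen. That carbon is joined to C11, a saturated carbon with four different neighbours: the imine carbon, a hydroxyl group, the hydrogen H11 and the carbon C12. C12 is the odd one. It has two neighbours, C11 and O4, and is drawn with a negative formal charge. It is double-bonded to O4, which carries a hydrogen and a positive formal charge. C12 has no hydrogen of its own in this drawing.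

What happens is that H11 goes over from C11 to its neighbour C12. C11-H11 breaks and C12-H11 forms. Along with that, C11-C12 rises to a double bond and C12-O4 drops to a single bond. At the saddle point C11, C12 and H11 make a ring of three atoms, and O4 stands outside it, at the end of a bond that changes too. On the right side, `[H]/N=C\[C:11](O)=[CH:12]/[OH:4]`, both formal charges are gone. O4 is now a plain hydroxyl group and C12 carries the former H11. The carbon-carbon double bond has a hydroxyl group on each of its carbons and the imine next door.

The second reaction starts from `C#[C:1][N+:7](C)([O-:8])[C:9](C)=O`. Its centre is the nitrogen N7, which has four neighbours and a positive formal charge. The four are the carbon C1 of an ethynyl group, a methyl group, the oxygen O8 with a negative formal charge, and the carbonyl carbon C9 of an acetyl group. O8 has N7 for its single neighbour. The ethynyl group goes over from N7 to O8: N7-C1 breaks and O8-C1 forms. O8 keeps its hold on N7 throughout, and in `C#[C:1][O:8][N:7](C)[C:9](C)=O` it stands between C1 and N7. The triple bond, the methyl group and the acetyl group come through as drawn. N7 ends with three neighbours and the formal charges are gone: it is an amide nitrogen that carries an ethynyloxy group. The hydrogens of this molecule sit at the end of the triple bond, on the methyl group of N7 and on the methyl group of the acetyl.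

Side by side, the drawings have things in common. In each, a group leaves one atom and lands on the atom next to it. Each left side is drawn with one plus and one minus, each right side with none. Nothing is added and nothing is split off. They also part in many ways. What moves is a lone hydrogen in the one, a two-carbon group with a triple bond in the other. The hydrogen travels between two carbons; the ethynyl group travels from nitrogen to oxygen. The chain with the imine has two oxygen-hydrogen bonds and one nitrogen-hydrogen bond; the acetyl compound has hydrogen on carbon alone. A double bond changes place in the one; in the other all multiple bonds are drawn where they were. Read off the drawings, in the first reaction a hydrogen is among the atoms whose bonds form or break, in the second reaction none is; both start from one molecule and end as one.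

The level is ωB97M-V/def2-TZVP on geometries from B3LYP-D3(BJ)/def2-SVP in the gas phase throughout; each barrier is counted from the minimum at the reactant end of the path. Zero-point and thermal terms come from a frequency calculation at B3LYP-D3(BJ)/def2-SVP, at 298.15 K. The barrier of the first reaction, kind by kind, in kcal/mol: 19.8 (electronic energy), 17.8 (with zero-point energy), 17.5 (enthalpy), 18.1 (free energy, harmonic, 1 atm), 18.0 (free energy, low modes after Grimme, 1 M). For the second reaction, in kcal/mol: 18.3 in electronic energy, 17.5 with zero-point energy, 17.3 as an enthalpy, 17.5 as a free energy (harmonic, 1 atm), 17.6 as a free energy (low modes after Grimme, 1 M). A move of the standard state from 1 atm to 1 M changes neither free-energy barrier: one species goes in and one saddle point comes out in each reaction. What is left of the last step once the standard state is set aside, about 0.0 in the first reaction and about +0.1 kcal/mol in the second, is the low modes' treatment after Grimme.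

Now the hydrogen shift against the ethynyl shift: the first reaction's barrier is the higher by 1.5 kcal/mol in electronic energy; in free energy (low modes after Grimme, 1 M) no more than 1.0 kcal/mol lies between the two. One moves a hydrogen, the other a carbon group, and adding zero-point energy moves the first reaction's barrier by -2.0 and the second reaction's by -0.8 kcal/mol: the first reaction's step is the lower by 1.2 kcal/mol. The chain with the imine end has five bonds to hydrogen in its left-hand drawing, and the C11-H11 bond that breaks is one of them. The acetyl compound has seven, all on its two methyl groups and its alkyne end. In the calculation the first reaction has five modes above 2,500 cm-1 in the reactant and four at the saddle point; the second has seven and seven; in both the first count equals the number of bonds to hydrogen atoms. For the bonds to hydrogen and for everything else in the two molecules, the modes above 2,500 cm-1 move the first reaction's barrier by -3.8 and the second's by -0.3 kcal/mol: the first reaction's part is the lower by 3.5 kcal/mol; all other modes together move the first's by +1.8 and the second's by -0.5 kcal/mol. Setting the hydrogen shift against the ethynyl shift, the zero-point step is the lower where a hydrogen is among the atoms whose bonds form or break, as in 79 of 100 pairs of this kind. The modes above 2,500 cm-1 are the stretches of the bonds to hydrogen; in the first reaction the hydrogen whose bond breaks has no such stretch at the saddle point, and that stretch's zero-point energy comes off the barrier. Next to other reactions of its own sort, the first reaction's zero-point step, -2.0 kcal/mol, lies above the last tenth of the 830 reactions from one molecule, where a hydrogen goes from carbon to carbon: median -3.7, first and last tenth -5.2 and -2.7 kcal/mol. The ethynyl shift has its relatives too: the second reaction's zero-point step, -0.8 kcal/mol, lies at the last tenth of the 5,257 reactions from one molecule with no hydrogen among the atoms whose bonds form or break: median -1.9, first and last tenth -3.3 and -0.8 kcal/mol.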